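`C=[C:5](/[N:6]=[N:3]\O)[CH:9](O)[CH3:2]`

Let us draw the ring in which the bonds change, atom by atom: H2, C2, C9, C5, N6, N3, and back to H2. At the saddle point the reacting atoms form a ring of six atoms. The molecule on the board is `C=[C:5](/[N:6]=[N:3]\O)[CH:9](O)[CH3:2]`. C2 is the methyl carbon, C9 is the carbon that carries the hydroxyl group, C5 is the alkene carbon next to it, and N6 and N3 are the two nitrogens, with a second hydroxyl group on N3.

We go round the ring. The bond C2-H2 breaks, and the bond N3-H2 forms, so the hydrogen passes from the methyl carbon to the outer nitrogen. The bond C9-C5 breaks, and the molecule comes apart into two pieces. C9-C2 rises to a double bond, which gives `C=CO`. C5-N6 rises to a double bond and N3-N6 drops to a single bond, which gives `C=C=NNO`. The whole step reads `C=[C:5](/[N:6]=[N:3]\O)[CH:9](O)[CH3:2]>>O[CH:9]=[CH2:2].C=[C:5]=[N:6][NH:3]O`.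

The saddle point and the minima on both sides of it were optimised at B3LYP-D3(BJ)/def2-SVP, and the other levels are single points on those structures. Before any energy goes on the board we fix our convention: unless something else is named, an energy here is an electronic energy at B3LYP-D3(BJ)/def2-SVP in the gas phase, and a barrier is counted from the minimum at the reactant end of the path.

Now our questions. How much does the barrier of this step move when we keep the structures and change the level? Which way does each change go? And what does the dispersion term alone do?

We take the dispersion term to begin with: at B3LYP-D3(BJ)/def2-SVP, in electronic energy, the D3(BJ) dispersion term moves the barrier, counted from the minimum at the reactant end of the path, by 0.5 kcal/mol, which counts as about the same. Then we change both functional and basis set, and going from B3LYP-D3(BJ)/def2-SVP to M06-2X/def2-TZVP//B3LYP-D3(BJ)/def2-SVP, in electronic energy in the gas phase, raises the barrier, counted from the minimum at the reactant end of the path, by 5.6 kcal/mol. For the remaining level, going from B3LYP-D3(BJ)/def2-SVP to ωB97M-V/def2-TZVP//B3LYP-D3(BJ)/def2-SVP, in electronic energy in the gas phase, raises the barrier, counted from the minimum at the reactant end of the path, by 7.5 kcal/mol.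

With the shifts on the board we write down the reaction energies, in the same order of levels. At the geometry's own level the calculation finds a reaction energy in electronic energy between the minima at the two ends of the path at B3LYP-D3(BJ)/def2-SVP in the gas phase that comes to 33.1 kcal/mol. With the dispersion term left out we have a reaction energy in electronic energy between the minima at the two ends of the path at B3LYP/def2-SVP//B3LYP-D3(BJ)/def2-SVP in the gas phase that comes to 31.4 kcal/mol. Next stands a reaction energy in electronic energy between the minima at the two ends of the path at M06-2X/def2-TZVP//B3LYP-D3(BJ)/def2-SVP in the gas phase that comes to 32.4 kcal/mol. The fourth entry is a reaction energy in electronic energy between the minima at the two ends of the path at ωB97M-V/def2-TZVP//B3LYP-D3(BJ)/def2-SVP in the gas phase that comes to 34.6 kcal/mol.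

And how high is the barrier itself at each of the four levels? We close the board with that line: keeping the structures of the saddle point and of the minima on both sides as B3LYP-D3(BJ)/def2-SVP gave them, the barrier in electronic energy above the minimum at the reactant end of the path in the gas phase is 62.9 kcal/mol at B3LYP-D3(BJ)/def2-SVP, 63.4 kcal/mol at B3LYP/def2-SVP, 68.5 kcal/mol at M06-2X/def2-TZVP and 70.4 kcal/mol at ωB97M-V/def2-TZVP.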